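Two bonds have to be made in `[CH2:1]=[S+:4][O-:8].C[C:7](C)=[CH:9]C(=O)C(F)(F)F>>C[C:7]1(C)[CH2:1][S:4][O:8][C@H:9]1C(=O)C(F)(F)F`: C1-C7 and O8-C9. Two others change as drawn: C1-S4 drops to a single bond, and C7-C9 drops to a single bond, while S4-O8 is drawn as a single bond on both sides. As drawn, from left to right, this step is a 1,3-dipolar cycloaddition of a sulfine (a thiocarbonyl oxide) to an alkene. The sulfine `[CH2:1]=[S+:4][O-:8]` supplies the three-atom chain C1, S4, O8, with a methylene end at C1, the formal positive charge on S4 and the formal negative charge on O8. The alkene `C[C:7](C)=[CH:9]C(=O)C(F)(F)F` supplies the two-atom unit C7 and C9: C7 carries two methyl groups, and C9 carries one hydrogen and the trifluoroacetyl group. Read off the labels, C1 is bonded in the adduct to the carbon with the two methyl groups, and O8 to the carbon with the trifluoroacetyl group. The drawn product `C[C:7]1(C)[CH2:1][S:4][O:8][C@H:9]1C(=O)C(F)(F)F` contains a ring of five atoms, running C7, C1, S4, O8, C9 and back to C7, with S4 between C1 and O8 and neither formal charge left. The transition state followed here is exo, with the trifluoroacetyl group as the reference group, and s-cis at the carbonyl group on C9; its reacting atoms form a ring of five atoms.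

The energies and bond orders below need their terms. Energies are given in electronic energy at B3LYP-D3(BJ)/def2-SVP in the gas phase, unless something else is named, and a barrier is counted from the complex of the two partners. By bond order is meant the Wiberg bond order in the IAO basis. The path has a single stage. The two distances to watch are C1-C7 and O8-C9. At 3% of the stretch of the path in which the bonds change the electronic energy at B3LYP-D3(BJ)/def2-SVP in the gas phase is 9.0 kcal/mol above the complex of the two partners, with C1-C7 at 2.59 Å (bond order 0.07), O8-C9 at 2.64 Å (0.05). Where does the transition state lie on this stretch? The transition state comes at 36% of the stretch of the path in which the bonds change, and judged by how far the bond changes have come, the transition state is early. At the saddle point the bonds to read are again C1-C7 and O8-C9. At 36% of the stretch of the path in which the bonds change the electronic energy at B3LYP-D3(BJ)/def2-SVP in the gas phase is 18.5 kcal/mol above the complex of the two partners, with C1-C7 at 2.00 Å (bond order 0.51), O8-C9 at 2.44 Å (0.24). Note that the point at 36% of that stretch is not the path's end: its energy stands 45.7 kcal/mol above the minimum at the product end of the path. The step as a whole has a reaction energy of -27.2 kcal/mol in electronic energy between the minima at the two ends of the path at B3LYP-D3(BJ)/def2-SVP in the gas phase. How high is the barrier? The calculation yields a barrier in electronic energy above the complex of the two partners at B3LYP-D3(BJ)/def2-SVP in the gas phase that comes to 18.5 kcal/mol, and beside it stands a barrier in electronic energy above the complex of the two partners at ωB97M-V/def2-TZVP//B3LYP-D3(BJ)/def2-SVP in the gas phase that comes to 27.1 kcal/mol. Do C1-C7 and O8-C9 change together or one after the other? Along the path C1-C7 changes before O8-C9. C1-C7 reaches half of its change at 35% of the stretch of the path in which the bonds change, and O8-C9 reaches half of its change at 64% of that stretch. The def2-SVP basis is too small for the bonds of oxidised sulfur. B3LYP-D3(BJ)/def2-SVP puts this step's reaction energy too low: on the same geometries ωB97M-V/def2-TZVP gives -22.5 kcal/mol.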